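`C[C:3](O)([OH:5])[C:2](C)(C)[O:4]O`

Study note on the ring of atoms in which the bonds change: at the saddle point it has four atoms, C3, O4, C2 and O5, and they belong to this reaction: `C[C:3](O)([OH:5])[C:2](C)(C)[O:4]O>>C[C:3](O)([O:4]O)[C:2](C)(C)[OH:5]`. Two carbon-oxygen bonds form and two carbon-oxygen bonds break: this step and the other members of its class, steps that start from one molecule, taken from two public data sets and computed anew, share this pattern of bonds. For the class it counts which bonds change and which of them share an atom, nothing else in the molecule; no member has more than 9 non-hydrogen atoms. The reactant is one open-chain molecule built on two bonded carbons, C2 and C3. C3 is the carbon of a geminal diol: it carries a methyl group, an unlabelled hydroxyl group, and a second hydroxyl group whose oxygen is O5. C2 has no hydrogen on it: it carries two methyl groups and a hydroperoxy group attached through O4, and the outer oxygen of that group bears its hydrogen. As drawn, O5 stands two bonds from C2, and O4 stands two bonds from C3. C3-O5 breaks and C2-O4 breaks. In the product, C3-O4 and C2-O5 are the new bonds: C3 now bears the hydroperoxy group alongside its methyl and hydroxyl groups, and C2 bears the hydroxyl group of O5 alongside its two methyl groups. The two barriers are taken from the minimum at the reactant end of the path; one level serves throughout, B3LYP-D3(BJ)/def2-SVP, for geometries and harmonic frequencies too; free energies are for an ideal gas at 1 atm, 298.15 K; in this class one molecule passes through the saddle point. Three terms lead from the electronic barrier to the free energy of activation: zero-point energy, thermal enthalpy, and minus the temperature times the entropy, each as a change. In electronic energy the barrier is 67.7 kcal/mol, in free energy 64.3 kcal/mol: this step's correction comes to -3.4 kcal/mol. By itself the entropy term is -0.4 kcal/mol: on one molecule's way to the saddle point, translation and nearly all rotation stay as they were. -3.5 kcal/mol is the median correction over 127 of the class's steps, and -4.9 kcal/mol to -2.6 kcal/mol holds four in five of them; the step told here lies inside that range. For a further step of the class: its electronic barrier less 3.5 kcal/mol, margin 1.4 kcal/mol: enough in at least four of five counted steps. Here: 67.7 kcal/mol less 3.5 kcal/mol leaves 64.2 kcal/mol, against 64.3 kcal/mol computed: 0.1 kcal/mol apart, inside the margin.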